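A student asks: what can anyone work out about this ring closure from the drawing alone, and how far off would that estimate be?

Begin with what the forecaster could see and what it could not. It had the structures, the bonds that change, the level, the medium and the question. It saw no number of the calculation. So let us look at the same drawing. The step as drawn is `c1coc([C:6](/[CH:7]=[CH:8]/CCC[CH:4]=[CH2:5])=[CH2:9])n1>>c1coc([C:6]2=[CH:7][C@H:8]3CCC[C@H:4]3[CH2:5][CH2:9]2)n1`.

The step drawn here, read from left to right, is an intramolecular Diels-Alder reaction.

Take the left side atom by atom. C9 is a terminal carbon double-bonded to C6. C6 carries the oxazole ring and is singly bonded to C7, and C7 is double-bonded to C8. These four carbons make up the diene. From C8 a chain of three methylene groups runs to C4, and C4 is double-bonded to the terminal carbon C5.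

Now compare the right side. Two bonds form, C8-C4 and C9-C5. C7-C6 rises to a double bond, while C8-C7, C6-C9 and C4-C5 each drop to a single bond. The product holds a six-membered ring fused to a five-membered ring, and the oxazole ring stays on the double bond of the six-membered ring.

From there the forecaster had to reach three things: a barrier, the lengths of the two forming bonds at the transition state, and the place of that transition state on the path. The forecaster reasoned that neither end of the diene would feel a strong electronic push, since the alkene had no activating group. It reasoned that geometry should then govern the transition state. The forecaster pictured the short tether pulling C8 and C4 close at the start, with C9 and C5 approaching once the tether had folded. C8-C4 was therefore expected to be the shorter of the two forming bonds, and C9-C5 the longer. The forecaster judged the barrier from two features: the missing activating group and the three-atom tether. With both bonds partly formed, the transition state should lie centrally between reactant and product.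

Now we can set the calculation beside all this, one item at a time. Energies come in at this point, and the level is ωB97M-V/def2-TZVP//B3LYP-D3(BJ)/def2-SVP in the gas phase and the energies are given in electronic energy, unless something else is named; a barrier is counted from the reactant at its lowest located minimum. For the climb to the saddle point, the calculation gives a barrier in electronic energy above the reactant at its lowest located minimum at ωB97M-V/def2-TZVP//B3LYP-D3(BJ)/def2-SVP in the gas phase that comes to 23.3 kcal/mol. The blind forecast of 26.0 kcal/mol for the barrier in electronic energy above the reactant at its lowest located minimum at ωB97M-V/def2-TZVP//B3LYP-D3(BJ)/def2-SVP in the gas phase came out 2.7 kcal/mol too high. The step as a whole carries a reaction energy in electronic energy between the separate, relaxed molecules of the two sides at ωB97M-V/def2-TZVP//B3LYP-D3(BJ)/def2-SVP in the gas phase that comes to -42.1 kcal/mol.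

Turn to the saddle point itself, which has a single imaginary frequency of 463i cm-1. The optimised structure has C8-C4 measuring 2.41 Å at the transition state. The forecast of 2.15 Å for C8-C4 came out 0.26 Å too short. The same structure has C9-C5 measuring 2.13 Å. The forecast of 2.42 Å for C9-C5 came out 0.29 Å too long. For a yardstick, the finished molecule has C8-C4 measuring 1.55 Å at the product end of the path and C9-C5 measuring 1.53 Å.

Next comes the motion across the saddle point. C8-C4 makes up 35% of the stretching of the two forming bonds in the imaginary mode, and C9-C5 makes up 65% of the stretching of the two forming bonds in the imaginary mode. As for the shape of the path, along the path the bonds change in one stage.

Bond orders are the last thing to read. Charges are IAO charges and bond orders are Wiberg bond orders in the IAO basis, at B3LYP-D3(BJ)/def2-SVP. The two forming bonds carry a bond order of 0.27 for C8-C4 at the transition state and a bond order of 0.43 for C9-C5. Within the diene, the computed structure has a bond order of 1.29 for C7-C6, with a bond order of 1.56 for C8-C7 and a bond order of 1.40 for C6-C9. The alkene shows a bond order of 1.52 for C4-C5. At the transition state, C8-C4 is less advanced than C9-C5. Put as progress, C8-C4 has made 27% of its change in bond order at the transition state, and C9-C5 has made 42% of its change in bond order. On average the two forming bonds stand at 35% of their change in bond order. The blind forecast that the transition state would be central does not hold: the saddle point is early.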